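Let us start with what is on the board, `CC/[C:9](=[N:7]\C)[O:6][C:1](C)=O`. C9 carries an ethyl group, a double bond to N7 and the oxygen O6. N7 carries a methyl group, and O6 links C9 to C1, the carbonyl carbon of an acetyl group. The product is `CC[C:9]([N:7](C)[C:1](C)=O)=[O:6]`, where the acetyl group sits on N7. So N7-C1 forms and O6-C1 breaks, while C9-O6 rises to a double bond and C9-N7 drops to a single bond.

Before any calculation, the forecaster pictured a tight cyclic transition state around the migrating acetyl group. It reasoned that this arrangement should raise the barrier. It expected the push of the lone pair on N7 and the pull of the acetyl carbonyl to moderate that barrier. For the overall change, the forecaster reasoned that amide conjugation would outweigh the imidate and ester conjugation of the reactant. It also argued that gaining a carbon-oxygen double bond for a carbon-nitrogen double bond should be a favourable exchange. The forecaster concluded that the step should run downhill.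

Now we need numbers, and a convention for them: unless something else is named, an energy here is an electronic energy at ωB97M-V/def2-TZVP on geometries from B3LYP-D3(BJ)/def2-SVP in the gas phase, and a barrier is counted from the reactant at its lowest located minimum. For the saddle point of this acetyl shift, the calculation gives a barrier in electronic energy above the reactant at its lowest located minimum at ωB97M-V/def2-TZVP//B3LYP-D3(BJ)/def2-SVP in the gas phase that comes to 19.7 kcal/mol. The blind forecast of 30.0 kcal/mol for the barrier in electronic energy above the reactant at its lowest located minimum at ωB97M-V/def2-TZVP//B3LYP-D3(BJ)/def2-SVP in the gas phase lies 10.3 kcal/mol over the calculated value. Across the step as a whole we have a -17.2 kcal/mol reaction energy in electronic energy between the separate, relaxed molecules of the two sides at ωB97M-V/def2-TZVP//B3LYP-D3(BJ)/def2-SVP in the gas phase. The blind forecast of -17.0 kcal/mol for the reaction energy in electronic energy between the separate, relaxed molecules of the two sides at ωB97M-V/def2-TZVP//B3LYP-D3(BJ)/def2-SVP in the gas phase lies 0.2 kcal/mol over the calculated value and counts as a hit.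

Let us stay at that one saddle point and ask what the word barrier covers. The first rung of our ladder is a barrier in electronic energy with zero-point energy above the reactant at its lowest located minimum at ωB97M-V/def2-TZVP//B3LYP-D3(BJ)/def2-SVP in the gas phase that comes to 19.0 kcal/mol. Next comes a barrier in enthalpy above the reactant at its lowest located minimum at ωB97M-V/def2-TZVP//B3LYP-D3(BJ)/def2-SVP in the gas phase that comes to 18.6 kcal/mol. On the following rung we write down a barrier in free energy (harmonic, 1 atm) above the reactant at its lowest located minimum at ωB97M-V/def2-TZVP//B3LYP-D3(BJ)/def2-SVP in the gas phase that comes to 20.5 kcal/mol.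

The treatment of low modes after Grimme places each vibration's entropy between that of a harmonic oscillator and that of a free rotor, the softer the vibration, the closer to the rotor, and it keeps zero-point energy and enthalpy harmonic. Treated that way, our saddle point has a barrier in free energy (low modes after Grimme, 1 atm) above the reactant at its lowest located minimum at ωB97M-V/def2-TZVP//B3LYP-D3(BJ)/def2-SVP in the gas phase that comes to 19.7 kcal/mol. For the standard state, the harmonic entry is a barrier in free energy (harmonic, 1 M) above the reactant at its lowest located minimum at ωB97M-V/def2-TZVP//B3LYP-D3(BJ)/def2-SVP in the gas phase that comes to 20.5 kcal/mol. Its partner on the board is a barrier in free energy (low modes after Grimme, 1 M) above the reactant at its lowest located minimum at ωB97M-V/def2-TZVP//B3LYP-D3(BJ)/def2-SVP in the gas phase that comes to 19.7 kcal/mol.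

Now we keep the geometries and change the method. Side by side, the barrier in electronic energy above the reactant at its lowest located minimum in the gas phase, always with the saddle point and the minima on both sides as optimised at B3LYP-D3(BJ)/def2-SVP, comes to 17.8 kcal/mol at B3LYP-D3(BJ)/def2-SVP, 18.0 kcal/mol at B3LYP-D3(BJ)/def2-TZVP, 22.1 kcal/mol at M06-2X/def2-TZVP and 19.7 kcal/mol at ωB97M-V/def2-TZVP. We can also take each method in turn: set against B3LYP-D3(BJ)/def2-SVP, B3LYP-D3(BJ)/def2-TZVP//B3LYP-D3(BJ)/def2-SVP moves the barrier, counted from the reactant at its lowest located minimum, by 0.3 kcal/mol, which counts as about the same, both in electronic energy in the gas phase. Set against B3LYP-D3(BJ)/def2-SVP, M06-2X/def2-TZVP//B3LYP-D3(BJ)/def2-SVP raises the barrier, counted from the reactant at its lowest located minimum, by 4.3 kcal/mol, both in electronic energy in the gas phase.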